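Bonds to break in `O=[N+]([O-])c1cccc(-[n:9]2[n:3][n:4][c:7](-c3ccccc3)[n:5]2)c1>>O=[N+]([O-])c1cccc([N-:9][N+:5]#[C:7]c2ccccc2)c1.[N:3]#[N:4]`: C7-N4 and N9-N3. The step drawn here, read from left to right, is a loss of dinitrogen from a 2-substituted tetrazole to a nitrile imine. The reactant's ring has five atoms, four nitrogens and one carbon, and reads N9, N3, N4, C7, N5 and back to N9. N9 carries a benzene ring with a nitro group meta to N9. C7 carries a plain phenyl group. N3 is bonded to N9, N4 is bonded to C7, and N3 and N4 are bonded to each other. Those two nitrogens leave as `[N:3]#[N:4]`, where N3-N4 is drawn as a triple bond. Neither of the two breaking bonds has a replacement: the step makes no new bond between atoms that were apart. What remains is the open chain `O=[N+]([O-])c1cccc([N-:9][N+:5]#[C:7]c2ccccc2)c1`. In it N9 has two neighbours, the nitroaryl carbon and N5, and it bears a formal negative charge. N5 has N9 and C7 as neighbours and bears a formal positive charge. C7-N5 is drawn as a triple bond there, and C7 has N5 and the phenyl carbon as its neighbours. In the reactant N9, N5 and C7 bear no formal charge. Barriers are heights above the reactant at its lowest located minimum; a solvent model enters by single points alone, on the geometries optimised in the gas phase; all barriers rest on electronic energies from B3LYP-D3(BJ)/def2-SVP. In a conductor-like polarizable continuum model of acetonitrile this step's barrier is 38.0 kcal/mol; in the SMD (solvation model based on density) continuum model of acetonitrile it is 39.2 kcal/mol: the change of model shifts the barrier by +1.2 kcal/mol. With 274 steps of this class counted, the barrier shifts by a median of +1.1 kcal/mol, in eight of ten steps by +0.7 kcal/mol to +1.3 kcal/mol; this step is one of the counted; it lies within that span. With a further step of the class in view, the barrier in the conductor-like model of acetonitrile plus 1.1 kcal/mol serves as the estimate of the one in the SMD model of acetonitrile, in most cases within 0.4 kcal/mol, the farthest that the span runs from its median; the margin is on the shift alone, not on how true either model is. For the step at hand, 38.0 kcal/mol plus 1.1 kcal/mol gives 39.1 kcal/mol; computed in the SMD model of acetonitrile, the barrier is 39.2 kcal/mol, so that 0.1 kcal/mol lies between the two, inside the margin; the barrier in the conductor-like model of acetonitrile, left as it is, lies 1.2 kcal/mol from the value computed in the SMD model of acetonitrile.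

How often such an estimate holds was counted on some computed cases of the class; for further cases it may hold less often.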